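`[CH2:5]=[N+:8]=[N-:2].CCO[C:7]#[CH:4]>>CCO[C:7]1=[CH:4][CH2:5][N:8]=[N:2]1`

`CC(=O)[CH:5]=[N+:8]=[N-:2].CCO[C:7]#[CH:4]>>CCO[C:7]1=[CH:4][C@H:5](C(C)=O)[N:8]=[N:2]1`

The two reactions shown share their class: either one, taken from left to right as drawn, is a 1,3-dipolar cycloaddition of a diazo compound to an alkyne.

The hydrogen member and the acetyl member start from the same alkyne, with its ethoxy group on C7 and its hydrogen on C4. On the left-hand side of each stand two separate molecules: that alkyne and a diazo compound, a chain of C5, N8 and N2 with a plus charge drawn on N8 and a minus charge on N2. On the right-hand side of each stands one molecule, a ring of five atoms running C7, C4, C5, N8, N2, with the formal charges gone. The right-hand side has two new single bonds, C5-C4 and N2-C7. No bond is lost outright: C4-C7 drops from a triple to a double bond, and C5-N8 drops to a single bond. The one group that changes sits on C5. In the hydrogen member C5 carries two hydrogens, on the left-hand side and on the right-hand side. In the acetyl member C5 carries one hydrogen and an acetyl group on each side. The acetyl group is bonded directly to C5, an atom whose bonds change.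

Neither the kind of energy nor the medium changes: each number is an electronic reaction energy in the gas phase; the structures of reactants and products were optimised once, at B3LYP-D3(BJ)/def2-SVP, and both levels use them; for both members the reaction energy is taken between the separate, relaxed molecules of the two sides, right-hand side less left-hand side; two reaction energies within 1.0 kcal/mol of each other are too close to call; otherwise the more negative one is named as the lower.

Taken at M06-2X/def2-TZVP, the reaction energy is -61.1 kcal/mol in the hydrogen member's case and -53.6 kcal/mol in the acetyl member's: the hydrogen member is lower in reaction energy by 7.5 kcal/mol.

The hydrogen member has a reaction energy of -66.0 kcal/mol at ωB97M-V/def2-TZVP, the acetyl member one of -59.4 kcal/mol: the hydrogen member is lower in reaction energy by 6.6 kcal/mol.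

Subtracting the hydrogen member's reaction energy from the acetyl member's gives the energy of a formal exchange: the acetyl member's reaction forwards, the hydrogen member's backwards.

On going from M06-2X/def2-TZVP to ωB97M-V/def2-TZVP the reaction energy of the hydrogen member shifts by -4.9 kcal/mol, the one of the acetyl member by -5.8 kcal/mol; with its sign, the difference is +7.5 kcal/mol before and +6.6 kcal/mol after the change, 0.9 kcal/mol apart.

Within the class (329 counted pairs from 315 reactions), a reaction energy shifts by 5.1 kcal/mol in the median, a difference by 0.4 kcal/mol (sizes only); eight in ten differences change by 0.7 kcal/mol at most; ranking is possible at M06-2X/def2-TZVP for 261 pairs: at ωB97M-V/def2-TZVP the ranking comes out the same in 254, opposite in none, too close to call in 7; this pair is part of that count.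

Given a further pair from this class, take the difference at ωB97M-V/def2-TZVP to be its value at M06-2X/def2-TZVP: within 0.7 kcal/mol of that value eight times out of ten; the ranking is kept in 254 of 261 ranked pairs; single reaction energies are shifted at least twice as much, 5.1 kcal/mol against 0.4 kcal/mol in the median; agreement between the two settings is counted; the accuracy of either level is a separate matter.

In this pair the difference changes by 0.9 kcal/mol, outside the rule's 0.7 kcal/mol; the hydrogen member stays the lower member, at M06-2X/def2-TZVP and at ωB97M-V/def2-TZVP.

How often such an estimate holds was counted on some computed cases of the class; for further cases it may hold less often.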